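Take the reaction as drawn, `C1CC1[C:4]1=[CH:2][CH2:7][CH2:3]1>>C1CC1[C:4]([CH:2]=[CH2:7])=[CH2:3]`, and look at what sits on the atoms that will react. The step drawn here, read from left to right, is an electrocyclic ring opening of a cyclobutene. What do you have on the left? You have a four-membered ring of carbons with one double bond, and a cyclopropyl group on one of the two alkene carbons. Walk round the ring and you meet C4, C2, C7 and C3, and C3 is bonded back to C4. Where is the double bond? It joins C4 and C2. C4 carries the cyclopropyl group and no hydrogen. C2 carries one hydrogen and no other group. C7 and C3 are the two methylene carbons of the ring, each with two hydrogens, and they are bonded to each other. So the one substituent in the molecule stands on C4, and C4 is bonded directly to C3. The three carbons of the cyclopropyl group carry no labels: none of their bonds is on the list of bonds that change.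

Which bond breaks? C3-C7 breaks. It is the single bond between the two methylene carbons, the ring bond that shares no atom with the double bond. What becomes of the other ring bonds? C3-C4 rises to a double bond, C2-C7 rises to a double bond, and C4-C2 drops to a single bond. What is new on the right? The four-membered ring is gone, and you have an open diene with two methylene ends, C3 and C7, and the cyclopropyl group on the inner carbon C4. Both barriers count from the reactant at its lowest located minimum, at B3LYP-D3(BJ)/def2-SVP in the gas phase, with geometries and harmonic frequencies of that level; in this class one molecule passes through the saddle point. Zero-point energy is what a molecule's vibrations keep at absolute zero; a barrier takes in its change from starting point to saddle point. The barrier goes from 35.7 kcal/mol in electronic energy to 33.9 kcal/mol with zero-point energy: by -1.8 kcal/mol. In the 208 reactions counted for this class the median correction is -1.8 kcal/mol, four in five from -2.1 kcal/mol to -1.6 kcal/mol. Among these reactions a correction of -1.8 kcal/mol brought the electronic barrier to the one with zero-point energy, within a margin of 0.3 kcal/mol, in at least four cases in five. Here: 35.7 kcal/mol less 1.8 kcal/mol leaves 33.9 kcal/mol, against 33.9 kcal/mol computed: 0.0 kcal/mol apart, inside the margin.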